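Methyl groups stand on two of the reacting atoms in `C[C:7]1=[N+:9]([O-:6])CCC1.C/[CH:3]=[CH:8]\OC(F)(F)F>>C[C@@:7]12CCC[N:9]1[O:6][C@@H:8](OC(F)(F)F)[C@H:3]2C`: on C7 of the cyclic partner and on C3 of the alkene. The other alkene carbon, C8, carries a trifluoromethoxy group through its oxygen. C7 is doubly bonded to N9, which bears a formal positive charge and also carries O6, which bears a formal negative charge. C7 and N9 belong to a five-membered ring, completed by three methylene groups. On the right of the arrow, C7-C3 and O6-C8 are new bonds. C7-N9 drops to a single bond, and C3-C8 drops to a single bond. A new five-membered ring runs through C7, C3, C8, O6 and N9. The step drawn here, read from left to right, is a 1,3-dipolar cycloaddition of a nitrone to an alkene. The saddle point is exo, and its reacting atoms form a ring of five atoms.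

Which number stands for the climb to this saddle point? How far does the value move when the kind of energy, the method or the surrounding medium changes? What follows is electronic energy at ωB97M-V/def2-TZVP on geometries from B3LYP-D3(BJ)/def2-SVP in the gas phase, with each barrier counted from the separated molecules, wherever nothing else is named. On that footing, the step has a barrier of 15.6 kcal/mol at ωB97M-V/def2-TZVP//B3LYP-D3(BJ)/def2-SVP in the gas phase, in electronic energy, above the separated molecules.

Zero-point energy is the vibrational energy that a molecule keeps even in its lowest vibrational state. With this term included, the step has a barrier of 17.3 kcal/mol at ωB97M-V/def2-TZVP//B3LYP-D3(BJ)/def2-SVP in the gas phase, in electronic energy with zero-point energy, above the separated molecules. At B3LYP-D3(BJ)/def2-SVP in the gas phase, electronic energy with zero-point energy in place of electronic energy raises the barrier, counted from the separated molecules, by 1.7 kcal/mol. The next rung of the ladder is a barrier of 16.4 kcal/mol at ωB97M-V/def2-TZVP//B3LYP-D3(BJ)/def2-SVP in the gas phase, in enthalpy, above the separated molecules. At B3LYP-D3(BJ)/def2-SVP in the gas phase, enthalpy in place of electronic energy moves the barrier, counted from the separated molecules, by 0.8 kcal/mol: the two values count as about the same. Then comes a barrier of 31.8 kcal/mol at ωB97M-V/def2-TZVP//B3LYP-D3(BJ)/def2-SVP in the gas phase, in free energy (harmonic, 1 atm), above the separated molecules. A separate treatment of the low modes gives a barrier of 32.2 kcal/mol at ωB97M-V/def2-TZVP//B3LYP-D3(BJ)/def2-SVP in the gas phase, in free energy (low modes after Grimme, 1 atm), above the separated molecules. The standard state remains, and it brings a barrier of 29.9 kcal/mol at ωB97M-V/def2-TZVP//B3LYP-D3(BJ)/def2-SVP in the gas phase, in free energy (harmonic, 1 M), above the separated molecules and a barrier of 30.3 kcal/mol at ωB97M-V/def2-TZVP//B3LYP-D3(BJ)/def2-SVP in the gas phase, in free energy (low modes after Grimme, 1 M), above the separated molecules.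

What happens when the geometries stay fixed and only the method changes? One set of structures, the saddle point and the minima on both sides as optimised at B3LYP-D3(BJ)/def2-SVP, gives a barrier in electronic energy above the separated molecules in the gas phase of 10.4 kcal/mol at B3LYP-D3(BJ)/def2-SVP, 21.3 kcal/mol at B3LYP/6-31G(d), 11.2 kcal/mol at M06-2X/6-31G(d), 12.3 kcal/mol at ωB97X-D/def2-SVP and 15.6 kcal/mol at ωB97M-V/def2-TZVP. Each of the other methods can then be set against the method that produced the geometries. With B3LYP-D3(BJ)/def2-SVP as the reference, B3LYP/6-31G(d)//B3LYP-D3(BJ)/def2-SVP gives a barrier, counted from the separated molecules, that is 10.9 kcal/mol higher, in electronic energy in the gas phase. With B3LYP-D3(BJ)/def2-SVP as the reference, M06-2X/6-31G(d)//B3LYP-D3(BJ)/def2-SVP moves the barrier, counted from the separated molecules, by no more than 0.8 kcal/mol, in electronic energy in the gas phase: the two values count as about the same. With B3LYP-D3(BJ)/def2-SVP as the reference, ωB97X-D/def2-SVP//B3LYP-D3(BJ)/def2-SVP gives a barrier, counted from the separated molecules, that is 1.9 kcal/mol higher, in electronic energy in the gas phase.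

What happens when a continuum solvent surrounds the structures? The barrier, counted from the separated molecules, rises by 1.8 kcal/mol on the way from the gas phase into a conductor-like polarizable continuum model of toluene, at B3LYP-D3(BJ)/def2-SVP, in electronic energy, and the barrier, counted from the separated molecules, rises by 2.4 kcal/mol on the way from the gas phase into the SMD (solvation model based on density) continuum model of toluene, at B3LYP-D3(BJ)/def2-SVP, in electronic energy. For the second solvent, the barrier, counted from the separated molecules, rises by 3.2 kcal/mol on the way from the gas phase into a conductor-like polarizable continuum model of acetonitrile, at B3LYP-D3(BJ)/def2-SVP, in electronic energy, and the barrier, counted from the separated molecules, rises by 2.9 kcal/mol on the way from the gas phase into the SMD (solvation model based on density) continuum model of acetonitrile, at B3LYP-D3(BJ)/def2-SVP, in electronic energy.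

Where does the step lead? The path ends at the bicyclic product. The step shows a reaction energy of -19.4 kcal/mol at B3LYP-D3(BJ)/def2-SVP in the gas phase, in electronic energy, between the minima at the two ends of the path. The step has a reaction energy of -27.1 kcal/mol at ωB97M-V/def2-TZVP//B3LYP-D3(BJ)/def2-SVP in the gas phase, in electronic energy, between the minima at the two ends of the path.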